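`[H]/[O+:6]=[C-:2]\[CH:5](C(=O)O)[CH2:4]O`

Let us start with the ring on the board: three carbons, C2, C4 and C5, and every bond that is made or broken here lies in that triangle. The reactant is `[H]/[O+:6]=[C-:2]\[CH:5](C(=O)O)[CH2:4]O`. C5 is the central carbon; it carries a hydrogen, the carboxylic acid group, the hydroxymethyl carbon C4, and C2. C2 is drawn with a formal negative charge and a double bond to O6, which bears a hydrogen and the formal positive charge. C2 has no other neighbour in the drawing.

The product is `O=C(O)/[CH:5]=[C:2](\[OH:6])[CH2:4]O`. Here C4, still with its hydroxyl group, sits on C2. So the whole hydroxymethyl group walks from one carbon to the next one. C4-C5 breaks. C4-C2 forms. C2-O6 drops to a single bond, and O6 ends as a plain hydroxyl group. C2-C5 rises to a double bond, and C5 keeps its hydrogen and the acid group. The formal charges are gone in the product.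

What do we want to know? Where along the path does the transition state lie? Which of the two bonds to C4 has come further there? How high is the top? And how do the two distances from C4 stand at the start of the stretch and at the summit?

Two conventions, so that we all read the numbers alike. For the bonds, by bond order is meant the Wiberg bond order in the IAO basis, by charge the IAO charge. For the energies, barriers are counted from the minimum at the reactant end of the path; unless something else is named they are given in electronic energy, in the gas phase, at B3LYP-D3(BJ)/def2-SVP.

Now we walk. We put a finger on C4 and watch its two partners, C5 on one side and C2 on the other. At the reactant end of the stretch, at 2% of the stretch of the path in which the bonds change the electronic energy at B3LYP-D3(BJ)/def2-SVP in the gas phase is 9.0 kcal/mol above the minimum at the reactant end of the path, with C4-C2 at 2.29 Å (bond order 0.07), C4-C5 at 1.68 Å (0.84).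

Next we keep the finger on C4 and go to the region of the summit, where the question is how the migrating carbon shares itself between its two partners. In the calculation, at 51% of that stretch the energy is 29.8 kcal/mol, with C4-C2 at 2.10 Å (bond order 0.38), C4-C5 at 2.17 Å (0.36).

Where is the saddle point itself? The computed path says that the transition state lies at 49% of the stretch of the path in which the bonds change. As to its character, judged by how far the bond changes have come, the transition state is central.

Which of the two bonds to C4 has come further there? At that point C4-C5 is further along than C4-C2 at the transition state. We can also ask each bond for its own midpoint. C4-C5 is half changed at 43% of the stretch of the path in which the bonds change. C4-C2 is half changed at 59% of that stretch. And does the path pause anywhere on the way? The profile tells us that the path has a single stage.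

That leaves the height. The three-membered transition state costs a barrier of 29.8 kcal/mol in electronic energy above the minimum at the reactant end of the path at B3LYP-D3(BJ)/def2-SVP in the gas phase. On the same geometries, the second method yields a barrier of 33.8 kcal/mol in electronic energy above the minimum at the reactant end of the path at ωB97M-V/def2-TZVP//B3LYP-D3(BJ)/def2-SVP in the gas phase.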